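`[H]/N=C1\O[C@@H](C)[O:1][CH2:8]1`

The reacting carbon C8 is a methylene group of a five-membered ring: it carries the two hydrogens H8a and H8b and is bonded to the ring oxygen O1 and to a ring carbon that bears an imine group. O1 is also bonded to the acetal carbon, which carries a methyl group, one hydrogen and the second ring oxygen. That second oxygen closes the ring at the imine carbon, and the imine nitrogen bears one hydrogen. The reactant `[H]/N=C1/CO[C@H](C)O1` is therefore a substituted dioxolane with a stereocentre at the acetal carbon. The step as drawn is `[H]/N=C1\O[C@@H](C)[O:1][CH2:8]1>>[H]/N=C1\O[C@@H](C)[O+:1]=[C-:8]1.[H][H]`. Its class: steps of two public data sets, computed anew, in which bonds between the same elements form, break and change their order in the same pattern. One molecule enters the step and two leave it: the ring compound `[H]/N=C1/[C-:8]=[O+:1][C@H](C)O1` and dihydrogen, `[H][H]`. Two bonds break, C8-H8a and C8-H8b, and both start from the same carbon. One bond forms, H8a-H8b, which joins the two hydrogens lost from C8. At the saddle point, C8, H8a and H8b form a three-membered ring of reacting atoms, and O1-C8 lies outside that ring. O1-C8 rises to a double bond in the product, where C8 bears no hydrogen and a formal negative charge, and O1 bears a formal positive charge. The five-membered ring remains closed, and the imine group, the second ring oxygen and the acetal carbon with its methyl group are drawn with their bonds unchanged. On geometries from B3LYP-D3(BJ)/def2-SVP throughout: electronic energies in the gas phase, with barriers from the minimum at the reactant end of the path. -2.5 kcal/mol: by so much this step's barrier moves from M06-2X/def2-TZVP, 94.2 kcal/mol, to ωB97M-V/def2-TZVP, 91.7 kcal/mol. That move has a median of -2.8 kcal/mol in its class (75 steps computed alike) and runs from -3.0 kcal/mol to -2.5 kcal/mol in eight of ten: this step lies at the upper edge of that span. For a next step of this class computed alike: add the class's median to the barrier at M06-2X/def2-TZVP and allow for 0.3 kcal/mol: in eight of ten or more of these steps the sum lay that near the barrier at ωB97M-V/def2-TZVP. On this step itself 94.2 kcal/mol with the median added gives 91.4 kcal/mol, 0.3 kcal/mol from the 91.7 kcal/mol at ωB97M-V/def2-TZVP: within that allowance; without the median added the miss is 2.5 kcal/mol; this step is itself among the 75 steps counted.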